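`Clc1ccc([C@H:9]2[CH:1]=[CH:4][CH2:6]2)cc1`

A: One group is changed, and it stands on C9: `Clc1ccc([C@H]2C=CC2)cc1` carries a 4-chlorophenyl group there, and `C1=C[C@H](Cc2ccccc2)C1` carries a benzyl group. The four-membered ring itself is the same in both.

B: Where does that group sit relative to the reacting atoms?

A: On one of them. The 4-chlorophenyl member reacts as `Clc1ccc([C@H:9]2[CH:1]=[CH:4][CH2:6]2)cc1>>Clc1ccc(/[CH:9]=[CH:1]/[CH:4]=[CH2:6])cc1`, and the benzyl member as `c1ccc(C[C@H:9]2[CH:1]=[CH:4][CH2:6]2)cc1>>c1ccc(C/[CH:9]=[CH:1]/[CH:4]=[CH2:6])cc1`. In both, the ring opens: C9-C6 breaks. C9-C1 rises to a double bond, C4-C6 rises to a double bond, and C1-C4 drops to a single bond. C9 is an end of two of these four bonds. In the 4-chlorophenyl member the aromatic ring stands directly on C9, and in the benzyl member a methylene group stands between that ring and C9.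

B: Then a few things are open. Does the change in the group on C9 touch the barrier, and by how much? And what happens to C9-C6 at the transition state, the bond that breaks at the atom carrying the group?

A: Take the barrier to begin with. Energies are given in electronic energy at ωB97M-V/def2-TZVP//B3LYP-D3(BJ)/def2-SVP in the gas phase, unless something else is named, and a barrier is counted from the reactant at its lowest located minimum. Across the pair, from the benzyl member to the 4-chlorophenyl member the barrier in electronic energy above the reactant at its lowest located minimum at ωB97M-V/def2-TZVP//B3LYP-D3(BJ)/def2-SVP in the gas phase goes down by 4.4 kcal/mol, from 35.7 kcal/mol to 31.3 kcal/mol.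

B: Now the saddle points, one bond at a time. How long is C9-C6 in each member? And does the change reach the charges on the two ends of that bond, C9 with the group and C6 at the methylene end?

A: The charges are IAO charges and the bond orders are of Wiberg's kind, in the IAO basis, at B3LYP-D3(BJ)/def2-SVP. For the breaking bond and its two ends, the two members are about the same in the C9-C6 distance, the charge on C9 and the charge on C6, all at the transition state.

B: Where along the path does each transition state stand?

A: In the calculation, the transition state is central in both members.

B: And the end of the step? Both products carry an open chain of four carbons, with double bonds at C9-C1 and C4-C6. How do the two reaction energies compare?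

A: The reaction energy in electronic energy between the separate, relaxed molecules of the two sides at ωB97M-V/def2-TZVP//B3LYP-D3(BJ)/def2-SVP in the gas phase for the 4-chlorophenyl member, -11.7 kcal/mol, is lower than that for the benzyl member, -9.8 kcal/mol.

B: One more look at the pair of barriers, this time from the calculation that produced the geometries. How do they stand there?

A: There, the barrier in electronic energy above the reactant at its lowest located minimum at B3LYP-D3(BJ)/def2-SVP in the gas phase for the 4-chlorophenyl member, 27.3 kcal/mol, is lower than that for the benzyl member, 33.4 kcal/mol.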